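Notes to self on the rearrangement `C=[C:4]1[C:8](C)(N)[C:6]12C[CH:1]2C>>C=[C:4]1[CH:1](C)C/[C:6]1=[C:8](/C)N`.

Start from what is drawn. The reactant `C=[C:4]1[C:8](C)(N)[C:6]12C[CH:1]2C` has two three-membered rings sharing the spiro carbon C6. One ring holds C4, C8 and C6. C4 carries an exocyclic methylene group, and C8 carries a methyl group and an amino group. The other ring holds C6, an unlabelled methylene carbon and C1, and C1 carries a methyl group and one hydrogen. The product `C=[C:4]1/[C:6](=[C:8](\C)N)C[CH:1]1C` has a single four-membered ring. In it C4 still carries its methylene group, C1 with its methyl group now sits next to C4, and C8 has left the ring and hangs outside it on C6, with methyl and amino groups still attached.

The bookkeeping is short. C1-C4 forms. C1-C6 breaks. C4-C8 breaks. C6-C8 rises to a double bond. The reacting atoms C1, C4, C8 and C6 form a ring of four atoms at the transition state.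

What would one say with only the drawings to go on? The forecaster reasoned that C1-C6 would give way ahead of C4-C8, because it judged that spiro ring bond to be the weakest element. It thought that the character left on C1 would be supported by the methyl group there, and, mistakenly, that the character left on C6 could be shared over C4, which is the middle carbon of the allyl unit; the sharing would instead be with the exocyclic methylene carbon. The forecaster pictured C4-C8 as staying largely intact while C1 slides toward C4. It expected C4-C8 to let go only once the four-membered ring is essentially closed, because the amino group on C8 could then support the new planar centre. The forecaster concluded that there would be one saddle point and a path in two stages, migration and then the second ring cleavage. It reasoned that the saddle would govern only the migration and should therefore sit early in the whole change. For the height, the forecaster argued that such rearrangements should be costly, but that the methyl group, the delocalisation at C6 and the energy released would bring the barrier down.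

Now the path itself, from the reactant end. Conventions for everything below: the level is B3LYP-D3(BJ)/def2-SVP in the gas phase and the energies are given in electronic energy, unless something else is named; a barrier is counted from the minimum at the reactant end of the path. Also, charges are IAO charges and bond orders are Wiberg bond orders in the IAO basis.

The thing to watch on the way up is the triangle C1, C6, C4, with C4-C8 as the bystander. In the calculation, 24% into the stretch of the path in which the bonds change, the electronic energy at B3LYP-D3(BJ)/def2-SVP in the gas phase stands at 49.3 kcal/mol above the minimum at the reactant end of the path; C1-C4 is 2.14 Å long (bond order 0.17), C1-C6 is 1.76 Å long (0.61), C4-C8 is 1.49 Å long (0.92).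

Where does the saddle come? According to the computed path, the transition state lies at 36% of the stretch of the path in which the bonds change. On its position, the blind forecast that the transition state would be early holds: judged by how far the bond changes have come, the transition state is early.

Next, look at C4-C8 once C1 has settled on C4. Here 74% into the stretch of the path in which the bonds change, the electronic energy at B3LYP-D3(BJ)/def2-SVP in the gas phase stands at 36.6 kcal/mol above the minimum at the reactant end of the path; C1-C4 is 1.53 Å long (bond order 0.96), C1-C6 is 2.13 Å long (0.04), C4-C8 is 1.75 Å long (0.53).

For my own reference on that bond, C4-C8 is half changed at 77% of the stretch of the path in which the bonds change, while C1-C6 is half changed at 33% of that stretch. Concerning the sequence, the blind forecast that C1-C6 would change before C4-C8 along the path holds: along the path C4-C8 lags behind C1-C6. The forecast that the path would run in two stages holds: the path runs in two stages through a single transition state, with no minimum between them.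

How high is the climb? The path's top corresponds to a barrier of 54.9 kcal/mol in electronic energy above the minimum at the reactant end of the path at B3LYP-D3(BJ)/def2-SVP in the gas phase. The single-point check on the same geometries yields a barrier of 54.1 kcal/mol in electronic energy above the minimum at the reactant end of the path at ωB97M-V/def2-TZVP//B3LYP-D3(BJ)/def2-SVP in the gas phase. As to the height, the blind forecast of 33.0 kcal/mol for the barrier in electronic energy above the minimum at the reactant end of the path at B3LYP-D3(BJ)/def2-SVP in the gas phase came out 21.9 kcal/mol too low.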